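Before any numbers, I look at what sits on the atoms that have to react. In `[CH:6]#[N+:8][O-:4]`, C6 carries just a hydrogen, N8 carries a positive charge, and O4, bonded to N8, carries a negative one. In `C/[N:9]=[CH:2]/CC(F)F`, N9 has a methyl group on it. Its partner in the double bond, C2, has a hydrogen and a methylene group, and that methylene leads on to a carbon with two fluorines.

The reaction as drawn is `[CH:6]#[N+:8][O-:4].C/[N:9]=[CH:2]/CC(F)F>>C[N:9]1[CH:6]=[N:8][O:4][C@H:2]1CC(F)F`.

As drawn, from left to right, this step is a 1,3-dipolar cycloaddition of a nitrile oxide to an imine.

Reading the drawing, two bonds form, C6-N9 and O4-C2, and the product is a five-membered ring of N9, C6, N8, O4 and C2. N9-C2 drops to a single bond, and C6-N8 is drawn triple on the left and double on the right. The methyl group stays on N9, the fluorinated chain stays on C2, and C2 is drawn as a stereocentre in the product.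

A chemist planning this step has some plain questions. How high is the barrier, and how much energy comes out? And when the same step is priced with other functionals and basis sets, what number does each one give?

The saddle point and the minima on both sides were optimised at B3LYP-D3(BJ)/def2-SVP in gas phase, and every other level here is a single point on those geometries. What follows is electronic energy at B3LYP-D3(BJ)/def2-SVP in the gas phase, with each barrier counted from the separated molecules, wherever nothing else is named.

For this step, the calculation finds a barrier of 6.9 kcal/mol at B3LYP-D3(BJ)/def2-SVP in the gas phase, in electronic energy, above the separated molecules. The step comes with a -41.3 kcal/mol reaction energy at B3LYP-D3(BJ)/def2-SVP in the gas phase, in electronic energy, between the separate, relaxed molecules of the two sides.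

Leave the dispersion term out, and the step has a barrier of 12.7 kcal/mol at B3LYP/def2-SVP//B3LYP-D3(BJ)/def2-SVP in the gas phase, in electronic energy, above the separated molecules. Alongside it stands a -36.3 kcal/mol reaction energy at B3LYP/def2-SVP//B3LYP-D3(BJ)/def2-SVP in the gas phase, in electronic energy, between the separate, relaxed molecules of the two sides. At B3LYP-D3(BJ)/def2-SVP, in electronic energy, the D3(BJ) dispersion term lowers the barrier, counted from the separated molecules, by 5.8 kcal/mol.

Now the dispersion term goes back in and the basis set is swapped. One swap brings a barrier of 5.9 kcal/mol at B3LYP-D3(BJ)/6-31G(d)//B3LYP-D3(BJ)/def2-SVP in the gas phase, in electronic energy, above the separated molecules, and with it comes a -43.9 kcal/mol reaction energy at B3LYP-D3(BJ)/6-31G(d)//B3LYP-D3(BJ)/def2-SVP in the gas phase, in electronic energy, between the separate, relaxed molecules of the two sides. Set against B3LYP-D3(BJ)/def2-SVP, B3LYP-D3(BJ)/6-31G(d)//B3LYP-D3(BJ)/def2-SVP moves the barrier, counted from the separated molecules, by 1.0 kcal/mol: the two values count as about the same; both barriers are in electronic energy in the gas phase.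

The other swap brings a barrier of 9.9 kcal/mol at B3LYP-D3(BJ)/def2-TZVP//B3LYP-D3(BJ)/def2-SVP in the gas phase, in electronic energy, above the separated molecules, and with it comes a -36.3 kcal/mol reaction energy at B3LYP-D3(BJ)/def2-TZVP//B3LYP-D3(BJ)/def2-SVP in the gas phase, in electronic energy, between the separate, relaxed molecules of the two sides. Set against B3LYP-D3(BJ)/def2-SVP, B3LYP-D3(BJ)/def2-TZVP//B3LYP-D3(BJ)/def2-SVP raises the barrier, counted from the separated molecules, by 3.0 kcal/mol; both barriers are in electronic energy in the gas phase.

That leaves two other functionals. The next one gives a barrier of 10.0 kcal/mol at PBE0-D3(BJ)/def2-TZVP//B3LYP-D3(BJ)/def2-SVP in the gas phase, in electronic energy, above the separated molecules, paired with a -44.3 kcal/mol reaction energy at PBE0-D3(BJ)/def2-TZVP//B3LYP-D3(BJ)/def2-SVP in the gas phase, in electronic energy, between the separate, relaxed molecules of the two sides. Set against B3LYP-D3(BJ)/def2-SVP, PBE0-D3(BJ)/def2-TZVP//B3LYP-D3(BJ)/def2-SVP raises the barrier, counted from the separated molecules, by 3.1 kcal/mol; both barriers are in electronic energy in the gas phase.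

The last one gives a barrier of 11.8 kcal/mol at ωB97M-V/def2-TZVP//B3LYP-D3(BJ)/def2-SVP in the gas phase, in electronic energy, above the separated molecules, paired with a -45.5 kcal/mol reaction energy at ωB97M-V/def2-TZVP//B3LYP-D3(BJ)/def2-SVP in the gas phase, in electronic energy, between the separate, relaxed molecules of the two sides. Set against B3LYP-D3(BJ)/def2-SVP, ωB97M-V/def2-TZVP//B3LYP-D3(BJ)/def2-SVP raises the barrier, counted from the separated molecules, by 4.9 kcal/mol; both barriers are in electronic energy in the gas phase.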